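I start with what is drawn. The reactant is `CC(C)=NC(C)N(C)C`, with labels `C[C:7](C)=[N:4][CH:5](C)[N:2](C)C`. C7 carries two methyl groups and is doubly bonded to N4. N4 is singly bonded to C5. C5 carries one methyl group, one hydrogen and the dimethylamino nitrogen N2. The product is `C/[CH:5]=[N:4]/[C:7](C)(C)[N:2](C)C`. There N2 sits on C7, next to the two methyl groups, and the double bond lies between N4 and C5.

I list the bonds. N2-C7 forms. C5-N2 breaks. C7-N4 drops to a single bond. C5-N4 rises to a double bond. The reacting atoms N2, C5, N4 and C7 form a ring of four atoms at the transition state. The amino group moves from one carbon to the other across N4.

What would one say from the structures alone? The forecaster reasoned that a small ring with two partial bonds to the same nitrogen would be costly, and it expected a barrier to suit. The forecaster judged the product to be the poorer arrangement, with the amine on the carbon that already bears two methyl groups and a double bond with fewer substituents. It therefore expected a late transition state. The forecaster thought that C5-N2 would give way before N2-C7 builds up, since loosening the bond to the carbon with one methyl group should be easier than bonding to the doubly methylated C7. It also reasoned that the N4 lone pair would steady a cation developing at C5. The forecaster still pictured one saddle and one continuous motion, so the bonds should change in a single stage.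

Now I walk the path. I fix my conventions before any number: the level is B3LYP-D3(BJ)/def2-SVP in the gas phase and the energies are given in electronic energy, unless something else is named; a barrier is counted from the minimum at the reactant end of the path. On bonding, the charges are IAO charges and the bond orders are of Wiberg's kind, in the IAO basis.

I look at the two bonds to N2 at the reactant end of the stretch. 1% into the stretch of the path in which the bonds change, the electronic energy at B3LYP-D3(BJ)/def2-SVP in the gas phase stands at 37.1 kcal/mol above the minimum at the reactant end of the path; N2-C7 is 2.29 Å long (bond order 0.08), C5-N2 is 1.51 Å long (0.94).

Next I want the top. Where does it lie? The transition state lies at 52% of the stretch of the path in which the bonds change. At that place N2-C7 is further along than C5-N2 at the transition state. On the position of the saddle: the blind forecast that the transition state would be late does not hold: judged by how far the bond changes have come, the transition state is central.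

How high is it? The climb comes out as a barrier in electronic energy above the minimum at the reactant end of the path at B3LYP-D3(BJ)/def2-SVP in the gas phase that comes to 54.3 kcal/mol. A single point on the same geometry yields a barrier in electronic energy above the minimum at the reactant end of the path at ωB97M-V/def2-TZVP//B3LYP-D3(BJ)/def2-SVP in the gas phase that comes to 50.7 kcal/mol. As for the height, the blind forecast of 33.0 kcal/mol for the barrier in electronic energy above the minimum at the reactant end of the path at B3LYP-D3(BJ)/def2-SVP in the gas phase lies 21.3 kcal/mol under the calculated value.

Which of the two bonds to N2 moves when? I check each midpoint. N2-C7 is half changed at 35% of the stretch of the path in which the bonds change. C5-N2 is half changed at 66% of that stretch. Regarding the sequence, the blind forecast that C5-N2 would change before N2-C7 along the path does not hold: along the path N2-C7 changes before C5-N2.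

Does the motion break into parts? The forecast that the path would run in one stage holds: along the path the bonds change in one stage.

I finish at the product end and look at the same two bonds again. 97% into the stretch of the path in which the bonds change, the electronic energy at B3LYP-D3(BJ)/def2-SVP in the gas phase stands at 39.3 kcal/mol above the minimum at the reactant end of the path; N2-C7 is 1.53 Å long (bond order 0.92), C5-N2 is 2.24 Å long (0.09).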